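Start with what the forecaster could see, and what it could not. It had the drawn structures, the list of bonds that change, and the question; it had no number from any calculation. You can put yourself in the same seat. The reactant is `[H]/N=C\[N:3](O)[CH2:4][O:1][CH:8]=C`. N3 carries a hydroxy group and is joined to the methylene carbon C4; C4 is joined to O1, and O1 to the vinylic carbon C8. On the product side stand `[O:1]=[CH2:4]` and `[H]/N=C\[N:3](O)[CH:8]=C`. What has to happen? N3-C8 forms, C8-O1 breaks, C4-N3 breaks, and C4-O1 rises to a double bond. The reacting atoms N3, C4, O1 and C8 close a ring of four atoms at the transition state.

How did the reasoning go from there? The forecaster reasoned that a shift through so small a ring would be costly for a neutral molecule. It thought that O1 could push electron density toward C4 while C4-N3 stretches, and that this should ease the cleavage. It reasoned further that N3 could carry some negative charge as it detaches, and that the ring would then hold separated charge. The forecaster argued that such separation would find no support without a surrounding medium, so the barrier should stay high. On geometry, the forecaster reasoned that one bond to N3 breaks while another forms with a like partner. It therefore expected both bonds to be stretched at the transition state, with N3-C8 the longer of the two, and the position should be central.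

Now to the calculation, and you begin with the geometry. For the new bond, the optimised saddle point has N3-C8 measuring 1.71 Å at the transition state, against N3-C8 measuring 1.40 Å at the product end of the path. The blind forecast of 2.10 Å for N3-C8 at the transition state came out 0.39 Å too long. And the bond from nitrogen to the methylene carbon? It starts with C4-N3 measuring 1.43 Å at the reactant end of the path and the saddle point shows C4-N3 measuring 1.51 Å at the transition state. For this distance, the forecast of 2.05 Å for C4-N3 came out 0.54 Å too long.

How far has each bond come? A word on the measure: the bond orders are of Wiberg's kind, in the IAO basis and the charges are IAO charges, at B3LYP-D3(BJ)/def2-SVP. In the calculation N3-C8 has made 58% of its change in bond order at the transition state, and C8-O1 has made 53% of its change in bond order. Next to these, C4-N3 has made 15% of its change in bond order. As for the sequence, along the path N3-C8 changes before C4-N3. On average the three forming and breaking bonds stand at 42% of their change in bond order at the transition state. On where the saddle point lies: the blind forecast that the transition state would be central holds: the transition state is central.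

That leaves the height of the climb. One convention before it: unless something else is named, an energy here is an electronic energy at ωB97M-V/def2-TZVP on geometries from B3LYP-D3(BJ)/def2-SVP in the gas phase, and a barrier is counted from the minimum at the reactant end of the path. The climb comes out as a barrier of 62.8 kcal/mol in electronic energy above the minimum at the reactant end of the path at ωB97M-V/def2-TZVP//B3LYP-D3(BJ)/def2-SVP in the gas phase. The blind forecast of 48.0 kcal/mol for the barrier in electronic energy above the minimum at the reactant end of the path at ωB97M-V/def2-TZVP//B3LYP-D3(BJ)/def2-SVP in the gas phase came out 14.8 kcal/mol too low.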